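In `C1CO[B:5]([CH2:6][C:9](C2OCCO2)=[O:1])OC1>>C1CO[B:5]([O:1][C:9](C2OCCO2)=[CH2:6])OC1`, B5-O1 has to form and B5-C6 has to break. As drawn, from left to right, this step is a 1,3-shift of boron from carbon to oxygen in an alpha-boryl ketone. The reactant is a neutral ketone: O1 is doubly bonded to the carbonyl carbon C9, and C9 carries two carbon substituents. One of them is the methylene carbon C6, which holds two hydrogens and B5. The other is a member of a saturated five-membered ring of three carbon and two oxygen atoms, and this ring carbon stands between the two oxygens. B5 is three-coordinate: besides C6 it bears two oxygens, and these belong to a six-membered ring closed by a chain of three methylene groups. In the product, the new B5-O1 bond places boron on the oxygen, C9-O1 drops to a single bond, and C6-C9 rises to a double bond. C6 is now a terminal methylene end bearing C9 and two hydrogens, and C9 bears O1, C6 and the five-membered ring. Measured from the reactant at its lowest located minimum, the two barriers share one level, B3LYP-D3(BJ)/def2-SVP in the gas phase, which also gave geometries and harmonic frequencies; in this class one molecule passes through the saddle point. A barrier with zero-point energy is the electronic barrier plus the change in the energy that vibrations retain at absolute zero. The electronic barrier of this step, 32.1 kcal/mol, becomes 30.6 kcal/mol with zero-point energy: the correction amounts to -1.5 kcal/mol. Over 88 counted steps of the class: a median correction of -1.4 kcal/mol, -2.0 kcal/mol to -0.1 kcal/mol for four in five; this step's correction lies inside that range. The rule to carry over: electronic barrier less 1.4 kcal/mol gives the barrier with zero-point energy, within 1.3 kcal/mol for at least four in five counted steps. The rule's answer for this step is 30.7 kcal/mol, the calculated barrier 30.6 kcal/mol; they part by 0.1 kcal/mol: inside the margin.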